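Let us begin with what the forecaster could see, and what not. It saw the two drawn structures, the list of bonds that change, the method and the medium. It saw no number of the calculation. You can put yourself in the same seat: the reactant is `C=C(C)[C:1](C[CH2:2][OH:5])=[O:8]` and the product is `C=C(C)[CH:1](C[CH:2]=[O:5])[OH:8]`.

What do the drawings say? In the reactant, C1 is a carbonyl carbon that carries an isopropenyl group and a methylene group, and that methylene group is bonded to C2. C2 bears H2 and the hydroxyl oxygen O5, which bears H5. In the product, the former H2 sits on C1 and the former H5 sits on O8. So C1-H2 forms and O8-H5 forms, while C2-H2 breaks and O5-H5 breaks. C2-O5 rises to a double bond, and C1-O8 drops to a single bond. An alcohol carbon has become an aldehyde carbon, and a ketone carbon has become an alcohol carbon.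

How did the forecast go from there? The forecaster reasoned that handing a hydrogen from one carbon to another over a short carbon span would be the costly part. It reasoned that a neutral molecule with nothing to polarise the carbonyl group should face a large climb. The forecaster thought that the reactant would be stabilised by conjugation between the alkene and the ketone, and that the product would give this up. From that the forecaster concluded that the product should be the less stable side, and that the transition state should therefore be late. For the hydroxyl hydrogen, the forecaster pictured H5 between the two oxygens, and it expected H5 to sit slightly closer to O5 than to O8.

The saddle point and the energies are the RGD1 data set's: electronic energies at B3LYP-D3/TZVP in the gas phase, each side as the set optimised it. The set assigned the saddle point to this reaction with a trained classifier and reports no path followed from it at a DFT level. Bond orders (Wiberg, IAO basis) and IAO charges are ours, at B3LYP-D3(BJ)/def2-SVP on the set's geometries.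

Where do the two hydrogens sit at the saddle point? The reacting atoms form a ring of six atoms there. Take the oxygen-bound hydrogen and its new partner: the optimised structure has an O8-H5 distance of 1.04 Å at the transition state. The forecast of 1.27 Å for O8-H5 was 0.23 Å too long. On the side of the old partner, the same structure shows an O5-H5 distance of 1.55 Å. As for that distance: the forecast of 1.18 Å for O5-H5 was 0.37 Å too short.

And the carbon-bound hydrogen? For H2 the geometry has a C2-H2 distance of 1.37 Å and a C1-H2 distance of 1.59 Å.

How much bonding stands behind these distances? Among the bonds to H5, O5-H5 has made 78% of its change in bond order, and O8-H5 has made 77% of its change in bond order. Among the bonds to H2, C2-H2 has made 46% of its change in bond order, and C1-H2 has made 36% of its change in bond order. Averaging is the natural next step: the four forming and breaking bonds have made 59% of their change in bond order on average. The two carbon-oxygen bonds of the ring appear as C2-O5 with a bond order of 1.41 and C1-O8 with a bond order of 1.23. Now to the position of the saddle point between the two sides: the blind forecast that the transition state would be late does not hold: the saddle point is central.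

How do the two sides compare in energy? The calculation finds a reaction energy of 8.6 kcal/mol. Seen from the product, there is a 50.8 kcal/mol reverse barrier above the product. How high, finally, is the climb in the forward direction? The computed energies give a barrier above the reactant that comes to 59.4 kcal/mol. The blind forecast of 42.0 kcal/mol for the barrier was 17.4 kcal/mol too low.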